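The ethyl member of this pair is drawn as `CC[c:2]1o[cH:3][cH:7][cH:6]1.Clc1ccccc1[CH:1]=[O:5]>>CC[C@:2]12O[C@H:3]([CH:7]=[CH:6]1)[O:5][C@H:1]2c1ccccc1Cl`. The chloro member carries chlorine in place of ethyl, on the furan `Cl[c:2]1[cH:6][cH:7][cH:3]o1`, and shares the aldehyde `[O:5]=[CH:1]c1ccccc1Cl`. The group that varies stands on C2, a ring carbon bonded to the ring oxygen and to C6. C2 is itself a reacting atom: C2-C1 forms to the carbonyl carbon. At C3, the other ring carbon bonded to the ring oxygen, C3-O5 forms to the carbonyl oxygen. The carbonyl carbon C1 bears an ortho-chlorophenyl ring in both members. In the product, C6-C7 rises to a double bond and C1-O5, C2-C6 and C3-C7 drop to single bonds.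

From these structures the forecaster reasoned that the aldehyde would be the electron-poor partner. Density flowing from the furan into the carbonyl group should then carry the reaction. Anything that enriches the furan at C2 should ease the addition, and anything that withdraws density should hinder it. The forecaster judged ethyl to be a donor that would place extra density on C2. It thought that chlorine would pull density from the ring by induction. The forecaster assumed that the lone pairs of chlorine would give back only a weak return. The forecaster concluded that the ethyl member would have the lower barrier by a clear margin.

The setting, unless another is named: electronic energy, ωB97M-V/def2-TZVP//B3LYP-D3(BJ)/def2-SVP, the gas phase, with a barrier measured from the separated molecules. On the ranking of the two members, the blind forecast that the ethyl member would have the lower barrier holds: the barrier in electronic energy above the separated molecules at ωB97M-V/def2-TZVP//B3LYP-D3(BJ)/def2-SVP in the gas phase for the ethyl member, 22.2 kcal/mol, is lower than that for the chloro member, 23.4 kcal/mol. The blind forecast of 2.5 kcal/mol for the gap by which the ethyl member would lie below the other, both barriers taken in electronic energy above the separated molecules at ωB97M-V/def2-TZVP//B3LYP-D3(BJ)/def2-SVP in the gas phase, came out 1.3 kcal/mol too large, which counts as a hit. With ethyl exchanged for chloro on C2, the barrier in electronic energy above the separated molecules at ωB97M-V/def2-TZVP//B3LYP-D3(BJ)/def2-SVP in the gas phase of the chloro member lies 1.2 kcal/mol above that of the ethyl member.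

Each transition state can now be read bond by bond. The bond at the carbon that carries the group is C2-C1. C2-C1 at the transition state of the chloro member, 2.01 Å, is longer than that bond at the transition state of the ethyl member, 1.97 Å. Taking in C3-O5 as well, the optimised structures show C2-C1 at 1.97 Å and C3-O5 at 1.87 Å at the transition state of the ethyl member and C2-C1 at 2.01 Å and C3-O5 at 1.85 Å at the transition state of the chloro member. The bond orders are of Wiberg's kind, in the IAO basis, at B3LYP-D3(BJ)/def2-SVP. The two members are about the same in the C3-O5 distance, the mean share of their change in bond order that the two forming bonds have made and the synchronicity, all at the transition state. Within the chloro member, C2-C1 and C3-O5 are about equally far along at the transition state of the chloro member. Along the path, the transition state is central in both members. Where the step ends, the reaction energy in electronic energy between the separate, relaxed molecules of the two sides at ωB97M-V/def2-TZVP//B3LYP-D3(BJ)/def2-SVP in the gas phase for the ethyl member, 0.4 kcal/mol, and that for the chloro member, 0.1 kcal/mol, are about the same. Back at the barriers, the barrier in electronic energy above the separated molecules at B3LYP-D3(BJ)/def2-SVP in the gas phase for the ethyl member, 21.4 kcal/mol, and that for the chloro member, 22.3 kcal/mol, are about the same.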